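The trifluoromethyl member: `[CH:8]#[N+:3][S-:7].FC(F)(F)/[N:2]=[CH:1]/c1ccccc1>>FC(F)(F)[N:2]1[CH:8]=[N:3][S:7][C@H:1]1c1ccccc1`. The cyanomethyl member: `[CH:8]#[N+:3][S-:7].N#CC/[N:2]=[CH:1]/c1ccccc1>>N#CC[N:2]1[CH:8]=[N:3][S:7][C@H:1]1c1ccccc1`. The two reactions shown share their class: either one, taken from left to right as drawn, is a 1,3-dipolar cycloaddition of a nitrile sulfide to an imine.

One group is swapped between these two drawings, and it stands on N2: the trifluoromethyl member has a trifluoromethyl group there, the cyanomethyl member a cyanomethyl group. The left-hand side of each reaction holds two separate molecules. One is the nitrile sulfide, common to both members, with C8 triply bonded to N3, a formal positive charge on N3 and a formal negative charge on S7. The other is the imine, with N2 doubly bonded to C1 and a phenyl ring on C1. The right-hand side of each reaction holds one molecule, with a five-membered ring. That ring runs from N2 through C8, N3, S7 and C1 back to N2.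

Reading across, the drawings of both members change in the same way. The right-hand side has two new bonds, C8-N2 and S7-C1. N2-C1 drops to a single bond. C8-N3, triple on the left, is drawn double on the right. The two formal charges are gone, and no bond is lost outright.

The changed group sits directly on an atom whose bonds change. On the left-hand side it is bonded to the imine nitrogen N2, and on the right-hand side to the ring nitrogen N2. In the trifluoromethyl member, the carbon bonded to N2 carries three fluorines. In the cyanomethyl member, it is a methylene carbon, and this carbon carries the cyano group.

A reaction energy is, for both members, the difference between the separate, relaxed molecules of the two sides, left-hand side subtracted from right-hand side; reactants and products keep the structures optimised at B3LYP-D3(BJ)/def2-SVP, where their harmonic frequencies are computed as well; the level B3LYP-D3(BJ)/def2-SVP and the gas phase are common to the four reaction energies; a difference of 1.0 kcal/mol or less is too close to call; above that, the lower reaction energy is the more negative or less positive one; the conditions behind a free energy are an ideal gas at 1 atm for each molecule, and 298.15 K; two molecules end as one in both reactions: translation and rotation are given up for vibration, a loss of entropy that the free energy counts and the electronic energy does not.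

The reaction energies in electronic energy are -38.8 kcal/mol (the trifluoromethyl member) and -41.2 kcal/mol (the cyanomethyl member); the cyanomethyl member's reaction energy is the lower of the two, by 2.4 kcal/mol.

For the reaction energy in free energy the calculation returns -23.5 kcal/mol for the trifluoromethyl member and -25.3 kcal/mol for the cyanomethyl member; the two differ by 1.8 kcal/mol, with the cyanomethyl member the lower.

The cyanomethyl member's reaction energy less the trifluoromethyl member's equals the energy of an exchange on paper, in which the cyanomethyl member's reaction runs forwards and the trifluoromethyl member's backwards.

Between electronic energy and free energy the shifts in reaction energy are +15.3 kcal/mol for the trifluoromethyl member, +15.9 kcal/mol for the cyanomethyl member; the difference was -2.4 kcal/mol and becomes -1.8 kcal/mol: a change of 0.6 kcal/mol.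

The count for this class covers 67 pairs built from 56 reactions: one reaction energy shifts by 17.4 kcal/mol and a pair's difference by 0.6 kcal/mol (median sizes); in eight pairs out of ten the difference changes by 2.0 kcal/mol at most; ranking is possible in electronic energy for 51 pairs: in free energy the ranking comes out the same in 47, opposite in none, too close to call in 4; this pair is part of that count.

In the case of one more pair from this class, the difference in free energy can be put equal to the one in electronic energy, a rule that is off by 2.0 kcal/mol or less eight times out of ten; the lower member stays the lower in 47 of 51 pairs that can be ranked; the 0.6 kcal/mol of a difference compares with 17.4 kcal/mol for a reaction energy on its own: at least double; agreement between the two settings is counted; the accuracy of the harmonic treatment is a separate matter.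

This pair's own difference changes by 0.6 kcal/mol between the two settings, within the rule's 2.0 kcal/mol; in electronic energy as in free energy, the lower reaction energy belongs to the cyanomethyl member.

How often such an estimate holds was counted on some computed cases of the class; for further cases it may hold less often.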